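Which ends of these two molecules must join, and how well do they suit each other? That was the forecaster's first thought on seeing `C[N+:6](=[CH2:9])[N-:4]C(=O)C(F)(F)F.CCO[C:2]#[CH:3]>>CCO[C:2]1=[CH:3][N:4](C(=O)C(F)(F)F)[N:6](C)[CH2:9]1`.

The step drawn here, read from left to right, is a 1,3-dipolar cycloaddition of an azomethine imine to an alkyne.

Partner A is `[CH2:9]=[N+:6](C)[N-:4]C(=O)C(F)(F)F`, which bears N4, N6 and C9, and partner B is `[CH:3]#[C:2]OCC`, which bears C2 and C3.

What does the drawing settle? N6 carries the methyl group, the positive formal charge and a double bond to the methylene carbon C9. N4 carries the trifluoroacetyl group and the negative formal charge. C2 bears the ethoxy group, C3 bears a hydrogen, and the two share the triple bond. Two bonds form, C9-C2 and N4-C3, so a five-membered ring closes. C9-N6 drops to a single bond, and C2-C3 drops to a double bond.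

What height of barrier suits such a pairing? The forecaster reasoned that the ethoxy group on C2 would push electron density onto C3, leaving C2 the electrophilic end of the alkyne. It reasoned that the trifluoroacetyl group would drain charge from N4 and that the positive N6 would make C9 the electrophilic end of the other partner. The forecaster concluded that joining C3 to N4 and C2 to C9 would give neither new bond a strong donor-acceptor match. It argued that this mismatch should raise the barrier above that of a well-matched pair, and that the stiffer pi system of an alkyne should add a little more.

How long should the two contacts be at the saddle point? The forecaster expected both forming bonds to be long there. It thought that the contact of C9 with C2 should be slightly shorter than that of N4 with C3, given the unhindered methylene on one side and the acylated, less nucleophilic nitrogen on the other.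

Where on the path should the saddle point lie? The forecaster pictured it in the middle of the path, with both bonds still long and the triple bond only partly bent.

Now the calculation, and the height of the step comes first. The setting, unless another is named: electronic energy, ωB97M-V/def2-TZVP//B3LYP-D3(BJ)/def2-SVP, the gas phase, with a barrier measured from the separated molecules.

The first energies concern the two partners as they meet. The 13.8 kcal/mol of electronic energy to distort partner A, the 8.9 kcal/mol of electronic energy to distort partner B and the electronic interaction energy of -15.8 kcal/mol between them add up to the barrier of 6.9 kcal/mol in electronic energy above the separated molecules at B3LYP-D3(BJ)/def2-SVP in the gas phase.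

The climb to that saddle point comes out as a 12.8 kcal/mol barrier at ωB97M-V/def2-TZVP//B3LYP-D3(BJ)/def2-SVP in the gas phase, in electronic energy, above the separated molecules. The blind forecast of 18.0 kcal/mol for the barrier in electronic energy above the separated molecules at ωB97M-V/def2-TZVP//B3LYP-D3(BJ)/def2-SVP in the gas phase proved 5.2 kcal/mol too high.

Beyond the saddle point lies the product ring, with a reaction energy of -65.9 kcal/mol at ωB97M-V/def2-TZVP//B3LYP-D3(BJ)/def2-SVP in the gas phase, in electronic energy, between the separate, relaxed molecules of the two sides.

Next, the two contacts. The optimised structure has C9-C2 measuring 2.15 Å at the transition state, and the forecast of 2.25 Å for C9-C2 proved 0.10 Å too long, which counts as a hit. The other forming bond shows N4-C3 measuring 2.41 Å. The forecast of 2.35 Å for N4-C3 proved 0.06 Å too short, which counts as a hit.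

For scale, the finished ring has C9-C2 measuring 1.51 Å at the product end of the path and N4-C3 measuring 1.42 Å.

That leaves the place of the saddle point on the path. By bond order is meant the Wiberg bond order in the IAO basis, by charge the IAO charge, at B3LYP-D3(BJ)/def2-SVP. Along the path the bonds change in one stage. The new bonds carry C9-C2 with a bond order of 0.32 at the transition state and N4-C3 with a bond order of 0.21. Beside them stand C9-N6 with a bond order of 1.43 and C2-C3 with a bond order of 2.41.

How far have the new bonds come? C9-C2 has covered 32% of the way to its product bond order, and N4-C3 has covered 20% of the way to its product bond order. On average the two forming bonds stand at 26% of their change in bond order. The blind forecast that the transition state would be central does not hold: the saddle point is early.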